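`C[C:8]([CH:1]=[CH2:2])=[CH2:7].c1cc(C[CH:9]=[O:5])ccn1`

Notes to self on this diene and aldehyde step. The methyl group sits on C8, and C8 is doubly bonded to the methylene end C7 and singly bonded to C1, which is doubly bonded to the other methylene end C2. On the partner molecule, C9 is the aldehyde carbon, doubly bonded to O5, and it carries a hydrogen and a methylene linked to a pyridine ring at the ring carbon opposite the ring nitrogen. Drawn in full: `C[C:8]([CH:1]=[CH2:2])=[CH2:7].c1cc(C[CH:9]=[O:5])ccn1>>C[C:8]1=[CH:1][CH2:2][O:5][C@@H:9](Cc2ccncc2)[CH2:7]1`. The step drawn here, read from left to right, is a hetero-Diels-Alder reaction of a diene with a heterodienophile.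

Reading across the arrow, C7-C9 and C2-O5 are the two new bonds, and the product is a six-membered ring holding O5. C8-C1 gains double-bond character, while C7-C8, C1-C2 and C9-O5 each drop to a single bond. The saddle point is exo, with the reacting atoms in a ring of six.

What would a forecaster make of this from the drawing? The forecaster reasoned that a simple aliphatic aldehyde would be a poor partner because it had no activating group and no acid was there to polarize the carbonyl. The forecaster judged that the methyl group on the diene would offer only slight help. The forecaster expected a clear release of energy because two pi bonds would become two sigma bonds. It reasoned that the release would be smaller than with carbon at every ring position because the carbon-oxygen pi bond given up would be strong and the product would keep only one alkene.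

Convention for what comes next: the level is ωB97M-V/def2-TZVP//B3LYP-D3(BJ)/def2-SVP in the gas phase, the energies are given in electronic energy and a barrier is counted from the separated molecules, unless something else is named. How high is the climb, then? The calculation gives a barrier that comes to 23.5 kcal/mol in electronic energy above the separated molecules at ωB97M-V/def2-TZVP//B3LYP-D3(BJ)/def2-SVP in the gas phase. The blind forecast of 32.0 kcal/mol for the barrier in electronic energy above the separated molecules at ωB97M-V/def2-TZVP//B3LYP-D3(BJ)/def2-SVP in the gas phase came out 8.5 kcal/mol too high.

Now the starting point. The two partners can also sit together as a complex, and that minimum is a zero of its own. From there the step has a barrier that comes to 26.1 kcal/mol in electronic energy above the complex of the two partners at ωB97M-V/def2-TZVP//B3LYP-D3(BJ)/def2-SVP in the gas phase. The gap between the two zeros gets its own line at the level of the geometries. Counted from the complex of the two partners the barrier in electronic energy at B3LYP-D3(BJ)/def2-SVP in the gas phase is 4.2 kcal/mol higher than counted from the separated molecules. Keep basis-set superposition in mind: with a double-zeta basis, partners that sit close use each other's basis functions, so the complex and the saddle point both come out a few kcal/mol too low relative to the separated molecules.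

Next, the same structures under other methods. On the geometries optimised at B3LYP-D3(BJ)/def2-SVP, the saddle point's and those of the minima on both sides, the barrier in electronic energy above the separated molecules in the gas phase comes to 17.5 kcal/mol at B3LYP-D3(BJ)/def2-SVP, 21.4 kcal/mol at B3LYP-D3(BJ)/def2-TZVP, 15.6 kcal/mol at PBE0-D3(BJ)/def2-SVP, 18.4 kcal/mol at PBE0-D3(BJ)/def2-TZVP and 23.5 kcal/mol at ωB97M-V/def2-TZVP. Each one, set against the geometry's own level, gets a line. First, going from B3LYP-D3(BJ)/def2-SVP to B3LYP-D3(BJ)/def2-TZVP//B3LYP-D3(BJ)/def2-SVP, in electronic energy in the gas phase, raises the barrier, counted from the separated molecules, by 3.9 kcal/mol. Then, going from B3LYP-D3(BJ)/def2-SVP to PBE0-D3(BJ)/def2-SVP//B3LYP-D3(BJ)/def2-SVP, in electronic energy in the gas phase, lowers the barrier, counted from the separated molecules, by 1.9 kcal/mol. And going from B3LYP-D3(BJ)/def2-SVP to PBE0-D3(BJ)/def2-TZVP//B3LYP-D3(BJ)/def2-SVP, in electronic energy in the gas phase, moves the barrier, counted from the separated molecules, by 0.9 kcal/mol: the two values count as about the same.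

Continuum solvent comes last. At B3LYP-D3(BJ)/def2-SVP, in electronic energy, a conductor-like polarizable continuum model of acetonitrile in place of the gas phase raises the barrier, counted from the separated molecules, by 2.2 kcal/mol, and at B3LYP-D3(BJ)/def2-SVP, in electronic energy, the SMD (solvation model based on density) continuum model of acetonitrile in place of the gas phase raises the barrier, counted from the separated molecules, by 2.1 kcal/mol. Likewise, at B3LYP-D3(BJ)/def2-SVP, in electronic energy, a conductor-like polarizable continuum model of toluene in place of the gas phase raises the barrier, counted from the separated molecules, by 1.2 kcal/mol, and at B3LYP-D3(BJ)/def2-SVP, in electronic energy, the SMD (solvation model based on density) continuum model of toluene in place of the gas phase raises the barrier, counted from the separated molecules, by 1.2 kcal/mol.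

That leaves where the step leads. The path has a -27.1 kcal/mol reaction energy in electronic energy between the minima at the two ends of the path at ωB97M-V/def2-TZVP//B3LYP-D3(BJ)/def2-SVP in the gas phase. It also has a -25.6 kcal/mol reaction energy in electronic energy between the minima at the two ends of the path at B3LYP-D3(BJ)/def2-SVP in the gas phase. The step has a -29.7 kcal/mol reaction energy in electronic energy between the separate, relaxed molecules of the two sides at ωB97M-V/def2-TZVP//B3LYP-D3(BJ)/def2-SVP in the gas phase. As to the energy released, the blind forecast of -19.0 kcal/mol for the reaction energy in electronic energy between the separate, relaxed molecules of the two sides at ωB97M-V/def2-TZVP//B3LYP-D3(BJ)/def2-SVP in the gas phase came out 10.7 kcal/mol too high.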